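`FC(F)[C@@:9]12O[C@@H:2]([CH:1]=[CH:5]1)[C:6](C(F)(F)F)=[C:8]2C(F)(F)F>>FC(F)[c:9]1o[cH:2][c:6](C(F)(F)F)[c:8]1C(F)(F)F.[CH:5]#[CH:1]`

`N#Cc1ccc([C@:9]23O[C@H:2]([CH:1]=[CH:5]2)[C:6](C(F)(F)F)=[C:8]3C(F)(F)F)cc1>>N#Cc1ccc(-[c:9]2o[cH:2][c:6](C(F)(F)F)[c:8]2C(F)(F)F)cc1.[CH:5]#[CH:1]`

Read from left to right, both reactions drawn here are of one class: each is a retro-Diels-Alder loss of an alkyne from a 7-oxanorbornadiene to a furan.

The single change between the two structures is the group on C9. The difluoromethyl member carries there a carbon with two fluorine atoms and one hydrogen; the 4-cyanophenyl member carries a benzene ring with a cyano group para to the point of attachment. The rest of the two reactants is identical. Each has a bicyclic skeleton with two bridgehead carbons, C9 and C2. A single oxygen atom links them. On one side, the double bond C1-C5 spans them, with C5 attached to C9 and C1 attached to C2. On the other side, the double bond C8-C6 spans them, with C8 attached to C9 and C6 attached to C2. C6 and C8 each bear a trifluoromethyl group, while C1, C2 and C5 each bear one hydrogen.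

In both reactions C9-C5 and C2-C1 break, and no two atoms that stand apart in the reactant become bonded. The varied group thus stands directly on an atom that loses a bond. C1 and C5 leave as acetylene, in which C1-C5 is a triple bond. The oxygen, C2, C6, C8 and C9 remain as the furan ring, which keeps the varied group on C9. In the furan as drawn, C9-C8 rises to a double bond, C6-C2 rises to a double bond, and C8-C6 drops to a single bond.

A barrier means, for both members, the height above the reactant at its lowest located minimum; each structure is optimised at B3LYP-D3(BJ)/def2-SVP, and the harmonic frequencies are computed on it at the same level; two barriers that lie 1.0 kcal/mol or less apart count as too close to call; the level and the medium stay the same throughout: B3LYP-D3(BJ)/def2-SVP, in the gas phase; for the free energies every molecule counts as an ideal gas at 1 atm and 298.15 K.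

The difluoromethyl member's barrier stands at 37.0 kcal/mol and the 4-cyanophenyl member's at 34.8 kcal/mol in electronic energy; the gap is 2.2 kcal/mol, and the lower barrier is the 4-cyanophenyl member's.

In free energy one finds a barrier of 33.4 kcal/mol for the difluoromethyl member and of 32.0 kcal/mol for the 4-cyanophenyl member: the two lie 1.4 kcal/mol apart, and the 4-cyanophenyl member has the lower barrier.

From electronic energy to free energy the difluoromethyl member's barrier moves by -3.6 kcal/mol and the 4-cyanophenyl member's by -2.8 kcal/mol: the gap (the 4-cyanophenyl member's barrier less the difluoromethyl member's) goes from -2.2 kcal/mol to -1.4 kcal/mol and so moves by 0.8 kcal/mol.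

For the 202 pairs counted in this class, which 157 reactions make up, a gap moves by 0.2 kcal/mol in the median where a barrier moves by 3.7 kcal/mol (sizes alone), and by 0.5 kcal/mol or less in eight pairs of ten; of the 95 pairs whose gap is called in electronic energy, the order in free energy is the same in 82, the reverse in none and too close to call in 13; this pair is one of those counted.

Turning to a further pair of the class, take the gap in electronic energy as the estimate of the gap in free energy, usually to within 0.5 kcal/mol; a single barrier is another matter: its median move, 3.7 kcal/mol, is at least twice the gap's, 0.2 kcal/mol; what is counted is what the change of the kind of energy does to a pair's gap, not the error of the harmonic treatment.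

This pair's gap moves by 0.8 kcal/mol, beyond the allowance of 0.5 kcal/mol; the pair's order holds: the 4-cyanophenyl member has the lower barrier in electronic energy and in free energy.

How often such an estimate holds was counted on some computed cases of the class; for further cases it may hold less often.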